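I look at the step as drawn: `c1[c:9](nc(/C=C/S(=O)(=O)c2cccc(c2)Cl)cc1)[Cl:8].c1[c:2]([O-:5])cccc1>>c1ccc[c:2](c1)[O:5][c:9]1cccc(/C=C/S(=O)(=O)c2cccc(Cl)c2)n1.[Cl-:8]`. The forecaster thought the ring nitrogen beside C9 was well placed to take up negative charge. What happens here is an attack by an anion at a halogen-bearing aromatic carbon.

I read the drawing before anything else. The substrate, `S(=O)(/C=C/c1ccc[c:9]([Cl:8])n1)(c1cc(Cl)ccc1)=O`, holds two six-membered rings. One of them contains a nitrogen. A sulfonyl group joins the other ring to a vinyl unit. The phenoxide, `c1c[c:2]([O-:5])ccc1`, carries its negative charge on O5. On the right stand `[c:2]1([O:5][c:9]2cccc(n2)/C=C/S(=O)(c2cccc(Cl)c2)=O)ccccc1` and `[Cl-:8]`. C9-O5 forms. C9-Cl8 breaks. That much is fixed.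

Now the forecast, one step at a time. The forecaster judged that the sulfonyl vinyl group would help mainly through induction and the molecule's overall capacity to hold an anion. It reasoned that chloride would be a moderate leaving group. The forecaster expected one transition state with both the forming and the breaking bond long.

Next, the height. The forecaster thought a delocalised, rather soft oxygen nucleophile would be less aggressive than an alkoxide in the gas phase. It reasoned that the partners would be associated beforehand, so a tight arrangement should cost little extra free energy. It expected part of their attraction to be given up at the transition state. From this the forecaster inferred a figure for the barrier.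

Then the lengths. The forecaster expected the carbon-oxygen bond at the transition state to be clearly longer than in the product. It reasoned that the carbon-chlorine bond would be stretched, since chloride departure would be coupled to the attack and the ring could hold the charge only moderately.

That is the whole forecast. I turn to the calculation.

Both geometries and energies were computed with OrbMol v2 (a neural network potential). I fix the convention: barriers start from the complex of both partners, in gas-phase free energy (1 atm, 298 K, low modes treated after Grimme).

How high is the step? The calculation arrives at a 16.3 kcal/mol barrier. The blind forecast of 18.0 kcal/mol for the barrier lay 1.7 kcal/mol too high. For the step as a whole I note a reaction energy that comes to -17.7 kcal/mol between the minima at either end, the products lying together as one complex. The barrier is counted from one arrangement and conformer of the partners, and a lower one is not ruled out.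

How far have the bonds come? Wiberg bond orders and charges are those of GFN2-xTB. The saddle point shows a C9-O5 bond order of 0.48 at the saddle and a C9-Cl8 bond order of 0.88. I also note a C2-O5 bond order of 1.19.

I go to the distances, bond by bond. The computed saddle point has C9-O5 at 1.78 Å at the saddle point. The guess of 1.87 Å for C9-O5 was 0.09 Å too long. The product side has C9-O5 of length 1.37 Å in the path's last minimum.

Now for C9-Cl8. The reactant side has C9-Cl8 at 1.75 Å at the reactant end. The saddle point has a C9-Cl8 separation of 1.80 Å at the saddle point. The forecast of 2.03 Å for C9-Cl8 came out 0.23 Å too long. The potential was built to copy ωB97M-V/def2-TZVPD. The energy of the saddle point was lowered by three tenths of a kcal/mol, a shift fitted to DFT on steps of this kind.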